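Start with what sits on the reacting atoms. In the ketene `O=[C:9]=[C:3](Br)Br`, C3 carries two bromine atoms and C9 carries the oxygen, and C9 has a double bond to each of these neighbours, C3 and the oxygen. In the alkyne `C[C:6]#[CH:7]`, C6 carries a methyl group, C7 carries a single hydrogen, and a triple bond joins the two carbons. Drawn in full, the reaction is `O=[C:9]=[C:3](Br)Br.C[C:6]#[CH:7]>>C[C:6]1=[CH:7][C:9](=O)[C:3]1(Br)Br`. As drawn, from left to right, this step is a [2+2] cycloaddition of a ketene with an alkyne to a cyclobutenone.

Each partner brings two reacting carbons, and all four of them end up in the new ring. C3, the carbon with the two bromines, joins C6, the carbon with the methyl group: the new bond C3-C6 forms. C9, the carbon with the oxygen, joins C7, the carbon with the hydrogen: the new bond C9-C7 forms. The labels fix this pairing, with the methyl-bearing end of the alkyne going to the dibromo carbon of the ketene and the hydrogen-bearing end going to its carbonyl carbon. In the ketene, C3-C9 drops to a single bond. In the alkyne, C7-C6 is a triple bond, and the product draws it as a double bond. No atom leaves: the bromines, the oxygen, the methyl group and the hydrogen all stay on the carbons that brought them. What is new in the product is a four-membered carbon ring of C3, C6, C7 and C9, with a ketone at C9 and both bromines at C3, right next to it.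

Electronic energies in the gas phase, barriers from the separated molecules; both levels on geometries from B3LYP-D3(BJ)/def2-SVP. This step's barrier is 12.1 kcal/mol at B3LYP-D3(BJ)/def2-SVP and 14.1 kcal/mol at B3LYP-D3(BJ)/def2-TZVP: it moves by +2.0 kcal/mol. The class's own record, 70 steps computed alike: a median move of +2.9 kcal/mol, eight of ten from +2.0 kcal/mol to +3.8 kcal/mol: this step lies at the lower edge of that span. What to allow for on a next step of this class computed alike: 0.9 kcal/mol around the barrier at B3LYP-D3(BJ)/def2-SVP with the class's median added, as in eight of ten or more of these steps. On this step itself 12.1 kcal/mol with the median added gives 15.0 kcal/mol, 0.9 kcal/mol from the 14.1 kcal/mol at B3LYP-D3(BJ)/def2-TZVP: within that allowance; with nothing added the two barriers lie 2.0 kcal/mol apart; this step is itself among the 70 steps counted.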